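`Fc1cc(F)cc([C@:9]23O[C@H:4]([CH:3]=[CH:2]2)[C:6](C(F)(F)F)=[C:1]3C(F)(F)F)c1>>Fc1cc(F)cc(-[c:9]2o[cH:4][cH:3][cH:2]2)c1.FC(F)(F)[C:6]#[C:1]C(F)(F)F`

`FC(F)(F)[C:6]1=[C:1](C(F)(F)F)[C@@H:9]2O[C@H:4]1[CH:3]=[CH:2]2>>FC(F)(F)[C:6]#[C:1]C(F)(F)F.o1[cH:9][cH:2][cH:3][cH:4]1`

Each of the two reactions drawn here, read from left to right, is a retro-Diels-Alder loss of an alkyne from a 7-oxanorbornadiene to a furan.

In the 3,5-difluorophenyl member and the hydrogen member alike, the reactant has one bicyclic skeleton, and the labels mark the same positions in each. The bridgehead carbons C9 and C4 are linked by three bridges: a single oxygen atom, the C2-C3 double bond and the C6-C1 double bond. The carbons C9, C2, C3, C4, C6 and C1 make up a six-membered ring, and the oxygen spans it between C9 and C4. C6 and C1 each carry a trifluoromethyl group, and C4 carries a hydrogen atom. Two bonds break, C9-C1 and C4-C6, and no atoms that were apart become bonded. The C6-C1 double bond becomes a triple bond. In the five-membered ring that remains, made of the oxygen, C9, C2, C3 and C4, C9-C2 rises to a double bond, C3-C4 rises to a double bond and C2-C3 drops to a single bond. The one change between the members lies on C9, a bridgehead carbon that is itself an end of the breaking bond C9-C1. In the 3,5-difluorophenyl member C9 bears a benzene ring through a carbon-carbon bond, and the fluorine atoms stand further off from the reacting atoms, on the two ring positions meta to that bond. In the hydrogen member C9 bears a hydrogen atom. The alkyne product, with a trifluoromethyl group at each end, is common to both members. The 3,5-difluorophenyl member gives the furan with that aryl group on C9, next to the oxygen, and the hydrogen member gives unsubstituted furan.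

Electronic energy and the level B3LYP-D3(BJ)/def2-SVP hold for every barrier here; both members' barriers are counted from the reactant at its lowest located minimum; the geometries come from the gas phase for both media; gaps of 1.0 kcal/mol or less are left uncalled. The 3,5-difluorophenyl member's barrier stands at 28.8 kcal/mol and the hydrogen member's at 32.3 kcal/mol in the gas phase, a gap of 3.5 kcal/mol with the 3,5-difluorophenyl member as the lower. In a conductor-like polarizable continuum model of toluene the barrier is 28.8 kcal/mol for the 3,5-difluorophenyl member and 32.6 kcal/mol for the hydrogen member; the gap is 3.8 kcal/mol, and the lower barrier is the 3,5-difluorophenyl member's. Between the gas phase and the conductor-like model of toluene the two barriers move by 0.0 kcal/mol (the 3,5-difluorophenyl member) and +0.3 kcal/mol (the hydrogen member); taken as the hydrogen member's barrier less the 3,5-difluorophenyl member's, the gap is +3.5 kcal/mol in the gas phase and +3.8 kcal/mol in the conductor-like model of toluene, a move of 0.3 kcal/mol. For the 202 pairs counted in this class, which 157 reactions make up, the same change of medium moves a barrier by 0.1 kcal/mol in the median and a pair's gap by 0.1 kcal/mol, sizes without sign; eight of ten gaps move by 0.2 kcal/mol or less; where the gap is called in the gas phase, in 95 pairs, the order holds in the conductor-like model of toluene in 93, turns in none and is too close to call in 2; this pair is one of those counted. If a further pair of this class is in question, the gap in the gas phase carries over to the conductor-like model of toluene as it is, within 0.2 kcal/mol in eight cases of ten; a single barrier moves no further here than a gap: 0.1 kcal/mol in the median against 0.1 kcal/mol; how true the continuum model is lies outside these numbers. This pair's own move of the gap, 0.3 kcal/mol, lies beyond the 0.2 kcal/mol of eight in ten; the order of the two holds, with the 3,5-difluorophenyl member the lower in the gas phase as in the conductor-like model of toluene.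

How often such an estimate holds was counted on some computed cases of the class; for further cases it may hold less often.

With the geometries unchanged, a better level, ωB97M-V/def2-TZVP, gives gas-phase barriers of 35.9 kcal/mol for the 3,5-difluorophenyl member and 37.9 kcal/mol for the hydrogen member.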